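`COC(=O)C[N+:9](=[CH2:7])[O-:5].O=C(C(F)(F)F)[CH:2]=[CH2:6]`

Two bonds have to be made here, C7-C2 and O5-C6, and you can read them off the reaction as drawn: `COC(=O)C[N+:9](=[CH2:7])[O-:5].O=C(C(F)(F)F)[CH:2]=[CH2:6]>>COC(=O)C[N:9]1[CH2:7][C@H:2](C(=O)C(F)(F)F)[CH2:6][O:5]1`. No bond is lost outright in the drawing: C7-N9 drops to a single bond, and C2-C6 drops to a single bond. The step drawn here, read from left to right, is a 1,3-dipolar cycloaddition of a nitrone to an alkene.

Read the left side with me. In the nitrone, N9 carries a formal positive charge and O5 a formal negative charge. N9 is double-bonded to the methylene carbon C7, and its third substituent is a methylene group bearing the ester group. In the alkene, C6 is the terminal methylene carbon, and C2 carries the trifluoroacetyl group.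

Now go to the right side and walk round the ring with your finger: from N9 to C7, on to C2, on to C6, on to O5, and back to N9. The drawn product has a five-membered ring. N9 and O5 carry no formal charge there, and C2 is a stereocentre, with the trifluoroacetyl group still on it. The transition state in this calculation is endo, the reference group on the alkene being the trifluoroacetyl group.

Time to follow the path from the reactant end. What follows is electronic energy at B3LYP-D3(BJ)/def2-SVP in the gas phase wherever nothing else is named, with each barrier counted from the complex of the two partners. The bond orders are of Wiberg's kind, in the IAO basis and the charges are IAO charges.

Keep your eye on C7-C2 and O5-C6, the two new bonds. At 23% of the stretch of the path in which the bonds change the electronic energy at B3LYP-D3(BJ)/def2-SVP in the gas phase is 4.0 kcal/mol above the complex of the two partners, with C7-C2 at 2.61 Å (bond order 0.11), O5-C6 at 2.07 Å (0.29).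

Where does the transition state lie? The transition state lies at 45% of the stretch of the path in which the bonds change. Judged by how far the bond changes have come, the transition state is early.

How high is the climb? The calculation gives a barrier in electronic energy above the complex of the two partners at B3LYP-D3(BJ)/def2-SVP in the gas phase that comes to 6.9 kcal/mol. Beside it stands a barrier in electronic energy above the complex of the two partners at ωB97M-V/def2-TZVP//B3LYP-D3(BJ)/def2-SVP in the gas phase that comes to 7.6 kcal/mol.

Now ask yourself about the two new bonds. Do C7-C2 and O5-C6 change together, or one after the other? Along the path O5-C6 changes before C7-C2. And at which point of the stretch does each of them reach its midpoint? O5-C6 is half changed at 42% of the stretch of the path in which the bonds change, and C7-C2 is half changed at 67% of that stretch. Along the path the bonds change in one stage.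

Come back to C7 and C2, and to O5 and C6, at one more point of the path. At 74% of the stretch of the path in which the bonds change the electronic energy at B3LYP-D3(BJ)/def2-SVP in the gas phase is 0.2 kcal/mol above the complex of the two partners, with C7-C2 at 2.04 Å (bond order 0.58), O5-C6 at 1.52 Å (0.85). At 74% of that stretch the path is not yet at its end: the energy there lies 19.9 kcal/mol above the minimum at the product end of the path. The step has a -19.7 kcal/mol reaction energy in electronic energy between the minima at the two ends of the path at B3LYP-D3(BJ)/def2-SVP in the gas phase.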